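A: Start with what is drawn. The reactant is `CC(O)CC(C)(O)C(=O)O`, with labels `CC(O)(C[CH:9](C)O)[C:5](=O)[OH:6]`. C5 is the carbon of the carboxylic acid group, and O6 is the oxygen of its hydroxyl. C9 is a saturated carbon that carries a methyl group, a hydroxyl group and H9.

B: And what lies between C9 and C5?

A: A methylene carbon, then a quaternary carbon with a methyl and a hydroxyl group of its own, which is bonded to C5. So a new link from C9 to C5 makes a carbocycle of four atoms with a ketone in it, `CC1(O)CC(C)(O)C1=O`, and water leaves.

B: List the bonds.

A: C9-C5 forms and O6-H9 forms. C9-H9 breaks and C5-O6 breaks. The reacting atoms C9, H9, O6 and C5 make a ring of four atoms at the transition state.

B: What would one say from the structures alone?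

A: The forecaster reasoned that the bond from C9 to hydrogen is strong and not acidic. It reasoned that the leaving hydroxyl must pick up its hydrogen from carbon in the very same motion. With a small ring closing as well, the barrier should be very large.

B: And the sequence?

A: The forecaster expected C9-H9 to change before C9-C5. It reasoned that the hydrogen must leave C9 to make that carbon nucleophilic enough to reach C5. The path would then run in two stages through a single saddle point. The forecaster argued that the transition state should be late, because it pictured an enormous barrier and unfavourable products.

B: Then walk the path. Conventions before numbers, please.

A: Two of them: energies are given in electronic energy at B3LYP-D3(BJ)/def2-SVP in the gas phase, unless something else is named, and a barrier is counted from the minimum at the reactant end of the path. Also, the bond orders are of Wiberg's kind, in the IAO basis and the charges are IAO charges.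

B: Where does H9 stand between C9 and O6 near the top?

A: Look at the two bonds to H9 side by side: at 51% of the stretch of the path in which the bonds change the electronic energy at B3LYP-D3(BJ)/def2-SVP in the gas phase is 85.4 kcal/mol above the minimum at the reactant end of the path, with C9-C5 at 1.93 Å (bond order 0.34), O6-H9 at 1.37 Å (0.23), C9-H9 at 1.37 Å (0.37), C5-O6 at 1.72 Å (0.57).

B: How high is the top itself?

A: For the saddle point the calculation finds an 88.1 kcal/mol barrier in electronic energy above the minimum at the reactant end of the path at B3LYP-D3(BJ)/def2-SVP in the gas phase. A single-point check on the same geometry yields an 88.2 kcal/mol barrier in electronic energy above the minimum at the reactant end of the path at ωB97M-V/def2-TZVP//B3LYP-D3(BJ)/def2-SVP in the gas phase.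

B: So, on the height?

A: The blind forecast of 75.0 kcal/mol for the barrier in electronic energy above the minimum at the reactant end of the path at B3LYP-D3(BJ)/def2-SVP in the gas phase was 13.1 kcal/mol too low.

B: Where on the path is that saddle point?

A: In the calculation, the transition state lies at 54% of the stretch of the path in which the bonds change. As to its position, the blind forecast that the transition state would be late does not hold: judged by how far the bond changes have come, the transition state is central.

B: Which of the bonds at C9 goes first?

A: Regarding the sequence: the forecast that C9-H9 would change before C9-C5 along the path has the numbers leaning in its favour: the bond orders near the top put C9-H9 ahead, though the lead is not wide enough on every measure for a firm call.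

B: What about the shape of the path as a whole?

A: The forecast that the path would run in two stages does not hold: the path runs in one stage.

B: Now the product end. What is there to look at in the water and in the new ring?

A: Check the distance from O6 to C5 and the length of the ring bond: at 98% of the stretch of the path in which the bonds change the electronic energy at B3LYP-D3(BJ)/def2-SVP in the gas phase is 48.9 kcal/mol above the minimum at the reactant end of the path, with C9-C5 at 1.60 Å (bond order 0.88), O6-H9 at 0.96 Å (0.86), C9-H9 at 2.49 Å (0.00), C5-O6 at 2.04 Å (0.19).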